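Which bonds have to be made and broken in `C/[N+:7]([CH2-:5])=[CH:4]\C#N.C/[CH:2]=[CH:8]/[N+](=O)[O-]>>C[N:7]1[CH2:5][C@@H:2](C)[C@H:8]([N+](=O)[O-])[C@H:4]1C#N`?

Two new bonds form, C4-C8 and C5-C2. No bond breaks outright. C8-C2 and C4-N7 each drop to a single bond. The step drawn here, read from left to right, is a 1,3-dipolar cycloaddition of an azomethine ylide to an alkene.

What does the ylide bring to these bonds? It is `[CH2-:5]/[N+:7](C)=[CH:4]/C#N`, and its reacting part is a chain of three atoms: C5, N7 and C4. The middle atom, N7, carries the formal positive charge and a methyl group. C5 is a methylene end and carries the formal negative charge. C4 stands at the other end of the chain, joined to N7 by the drawn double bond, and bears one hydrogen and a cyano group. As drawn, the methyl group on N7 and the cyano group on C4 stand on the same side of that double bond.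

What does the alkene bring? It is `C/[CH:2]=[CH:8]/[N+](=O)[O-]`, with a drawn double bond between C2 and C8. C2 bears a methyl group and one hydrogen. C8 bears a nitro group and one hydrogen. As drawn, the methyl group and the nitro group stand on opposite sides of the double bond.

Which end meets which? The labels pair C4 with C8 and C5 with C2. So the carbon with the cyano group bonds to the carbon with the nitro group, and the methylene end bonds to the carbon with the methyl group.

What stands at the end of the step? The product is `C[C@@H:2]1[CH2:5][N:7](C)[C@H:4](C#N)[C@H:8]1[N+](=O)[O-]`, a five-membered ring that runs N7, C5, C2, C8, C4 and back to N7. N7 keeps its methyl group, and C5 is now a ring methylene. C2 bears the methyl group, C8 the nitro group and C4 the cyano group, so the nitro and cyano groups sit on neighbouring ring atoms. The drawn product has three stereocentres, at C2, C8 and C4.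

What shape does the transition state have? It has the exo shape.

How far along its path does the saddle point lie, and where does that stand among steps of its class?

Energies are electronic, at B3LYP-D3(BJ)/def2-SVP in the gas phase, counted from the complex of the two partners; how far a bond has come means the share made of its change in Wiberg bond order between the path's two ends. This step's barrier is 1.8 kcal/mol and its reaction energy -41.3 kcal/mol. At the saddle point C4-C8 measures 2.67 Å (bond order 0.15) and C5-C2 measures 2.30 Å (bond order 0.29). There the two forming bonds have come 19% of their way on the mean; in its class, 258 steps computed alike, the median is 27% and eight of ten lie between 20% and 30%: this step lies at the lower edge of that span, within a point of its end. These steps split at their median reaction energy, -43.0 kcal/mol: the more downhill half has its saddle points at a median of 26%, the other half at 27%: within a point of each other: in this class the two halves do not part; this step is of the less downhill half. Three classes computed alike, in the order of their median reaction energies, each with that median and with the median of how far the bonds have come at its saddle points: this step's class, 258 steps: -43.0 kcal/mol, 27%; a 1,3-dipolar cycloaddition of an azimine to an alkene, 45 steps: -26.9 kcal/mol, 39%; a Cope rearrangement, 509 steps: -2.0 kcal/mol, 49%. A next step of this step's class has 7 points to allow for around the class's median: eight of ten or more of its steps keep within that. For steps of this kind the more reliable ωB97M-V/def2-TZVP puts the reaction energy about 9 kcal/mol lower than B3LYP-D3(BJ)/def2-SVP does, which would make it about -50 kcal/mol for this step. At ωB97M-V/def2-TZVP the median reaction energy for this step's class would be about -52 kcal/mol in place of -43.0 kcal/mol.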